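Let us start with what the drawing gives us. The reactant is `CC(=O)[C@@H](N)C(N)=O`, and with labels on the reacting atoms it reads `C[C:6](=O)[C@@H:5](N)[C:4](N)=[O:1]`. C5 is the carbon in the middle: it carries an amino group, one hydrogen, and two carbonyl carbons. One of these is C6, the carbonyl carbon of the acetyl group, with its methyl group. The other is C4, the carbon of the primary amide, doubly bonded to O1 and bearing its own amino group.

Now we look at the product, `C[C:6](=O)[O:1]/[C:4](N)=[CH:5]/N`. The acetyl group has left carbon and sits on oxygen. Reading the bonds one at a time: C6-O1 forms, and C5-C6 breaks. C5-C4 rises to a double bond, and C4-O1 drops to a single bond. So the acetyl carbon walks from C5 over to O1, and what was an amide carbonyl ends as an ester oxygen on an alkene carbon. At the saddle point the reacting atoms O1, C4, C5 and C6 form a ring of four atoms.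

We need a convention here: energies are given in electronic energy at B3LYP-D3(BJ)/def2-SVP in the gas phase, unless something else is named, and a barrier is counted from the minimum at the reactant end of the path. The saddle point and the two minima beside it were optimised at B3LYP-D3(BJ)/def2-SVP, and every other level is a single point on those same structures.

What is open, then? How high is the climb for this acyl shift? And how much does the number move when we change the functional and the basis set?

For the height, the calculation tells us that with the saddle point and the minima on both sides kept as optimised at B3LYP-D3(BJ)/def2-SVP, the barrier in electronic energy above the minimum at the reactant end of the path in the gas phase comes to 55.3 kcal/mol at B3LYP/def2-SVP, 56.3 kcal/mol at M06-2X/def2-TZVP, 56.5 kcal/mol at ωB97M-V/def2-TZVP and 55.7 kcal/mol at B3LYP-D3(BJ)/def2-SVP.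

The reaction energies come next. At the geometry's own level the calculation gives a reaction energy of 20.8 kcal/mol in electronic energy between the minima at the two ends of the path at B3LYP-D3(BJ)/def2-SVP in the gas phase. Taking the other levels in turn, we find a reaction energy of 19.1 kcal/mol in electronic energy between the minima at the two ends of the path at B3LYP/def2-SVP//B3LYP-D3(BJ)/def2-SVP in the gas phase. Then comes a reaction energy of 17.6 kcal/mol in electronic energy between the minima at the two ends of the path at M06-2X/def2-TZVP//B3LYP-D3(BJ)/def2-SVP in the gas phase. The third single point gives a reaction energy of 20.1 kcal/mol in electronic energy between the minima at the two ends of the path at ωB97M-V/def2-TZVP//B3LYP-D3(BJ)/def2-SVP in the gas phase.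

Now the shifts of the barrier against the geometry's own level, in that same sequence of levels. Going from B3LYP-D3(BJ)/def2-SVP to B3LYP/def2-SVP//B3LYP-D3(BJ)/def2-SVP, in electronic energy in the gas phase, moves the barrier, counted from the minimum at the reactant end of the path, by 0.4 kcal/mol, which counts as about the same. Going from B3LYP-D3(BJ)/def2-SVP to M06-2X/def2-TZVP//B3LYP-D3(BJ)/def2-SVP, in electronic energy in the gas phase, moves the barrier, counted from the minimum at the reactant end of the path, by 0.6 kcal/mol, which counts as about the same. Going from B3LYP-D3(BJ)/def2-SVP to ωB97M-V/def2-TZVP//B3LYP-D3(BJ)/def2-SVP, in electronic energy in the gas phase, moves the barrier, counted from the minimum at the reactant end of the path, by 0.8 kcal/mol, which counts as about the same.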